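Let us start at the reactant end, with both molecules intact on the board. One partner is the azide `N#CC[N:1]=[N+:7]=[N-:4]`: N1 carries the cyanomethyl group, N7 sits in the middle with the formal positive charge, and N4 is the terminal nitrogen with the formal negative charge. The other partner is `C=CC[CH:5]=[CH2:6]`, which has two terminal double bonds joined through one methylene group. Only one of these alkene units reacts. C5 is its inner carbon, the one that bears the allyl chain, and C6 is its terminal methylene carbon.

The product is `C=CC[C@H:5]1[N:1](CC#N)[N:7]=[N:4][CH2:6]1`. We read off what has to happen. N1-C5 forms and N4-C6 forms, and with these two new bonds a ring closes around N1, N7, N4, C6 and C5. C5-C6 drops to a single bond. In the drawing the double bond of the ring lies between N7 and N4, and N1 ends up with three single bonds. C5 becomes a stereocentre. At the transition state the reacting atoms form a ring of five atoms.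

What do we want to know? How do the bonds change along the path, in one go or in separate episodes? Where on that path does the transition state lie? How high is it?

Two conventions, then we walk: the bond orders are of Wiberg's kind, in the IAO basis, and energies are given in electronic energy at B3LYP-D3(BJ)/def2-SVP in the gas phase, unless something else is named, and a barrier is counted from the complex of the two partners.

On the shape of the whole journey, along the path the bonds change in one stage. Now we pick a point on the way up and look at the two gaps between nitrogen and carbon: 25% into the stretch of the path in which the bonds change, the electronic energy at B3LYP-D3(BJ)/def2-SVP in the gas phase stands at 14.2 kcal/mol above the complex of the two partners; N1-C5 is 2.37 Å long (bond order 0.14), N4-C6 is 2.31 Å long (0.19).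

Next we look for the top of the hill. In the calculation the transition state comes at 44% of the stretch of the path in which the bonds change, and judged by how far the bond changes have come, the transition state is early. How far along does each new bond come to the midpoint of its own change? For the one at the substituted nitrogen, N1-C5 reaches half of its change at 60% of the stretch of the path in which the bonds change; for the one at the terminal nitrogen, N4-C6 reaches half of its change at 51% of that stretch.

Now the height. The path we are walking has a barrier of 16.8 kcal/mol in electronic energy above the complex of the two partners at B3LYP-D3(BJ)/def2-SVP in the gas phase. A single-point energy on the same geometries yields a barrier of 22.4 kcal/mol in electronic energy above the complex of the two partners at ωB97M-V/def2-TZVP//B3LYP-D3(BJ)/def2-SVP in the gas phase.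

What remains is the product end, where we look once more at the same two distances, now as ring bonds, and at where the energy has arrived: 98% into the stretch of the path in which the bonds change, the electronic energy at B3LYP-D3(BJ)/def2-SVP in the gas phase stands at 15.1 kcal/mol below the complex of the two partners; N1-C5 is 1.63 Å long (bond order 0.87), N4-C6 is 1.52 Å long (0.97).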